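The ring in which the bonds change has six atoms at the saddle point of `COC[C:9]([S:6][CH2:5][CH:7]=[CH2:1])=[CH2:8]>>COC[C:9](=[S:6])[CH2:8][CH2:1][CH:7]=[CH2:5]`: C8, C9, S6, C5, C7 and C1, and the transition state has the shape of a boat.

What does the reactant bring to those six atoms? Sulfur S6 is bonded to two carbons. On one side stands C9, which bears the methoxymethyl group and has a double bond to the methylene end C8. On the other side stands C5, a methylene carbon bonded to C7, and C7 has a double bond to the methylene end C1. The reactant is therefore an allyl vinyl sulfide, with two double bonds kept apart by S6 and C5.

Which bonds must change on the way to the product? The two methylene ends C8 and C1 become neighbours: C8-C1 forms. S6-C5 breaks, and this parts the allyl unit from sulfur. C9-S6 rises to a double bond, and C5-C7 rises to a double bond. C8-C9 drops to a single bond, and C7-C1 drops to a single bond. So one bond forms, one bond breaks, and four bonds change their order as drawn, all six of them among the same six atoms.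

What comes out? The product `[CH2:5]=[CH:7][CH2:1][CH2:8][C:9](=[S:6])COC` is an isomer of the reactant and a thioketone, with sulfur doubly bonded to C9. The methoxymethyl group remains on C9 and is no part of the bond changes. C8 and C1 are now two neighbouring methylene groups in an open chain, and that chain ends in the double bond between C7 and C5. C5, once bonded to sulfur, is now a methylene end.

How high is the saddle point of this step?

Each number in a solvent rests on single points at the gas-phase geometries, in electronic energy at B3LYP-D3(BJ)/def2-SVP, and is set against the gas phase; the barrier is counted from the minimum at the reactant end of the path; up to 0.5 kcal/mol counts as about the same.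

The calculation gives this step a barrier of 21.4 kcal/mol in the gas phase.

In the conductor-like model acetonitrile lowers the barrier by 0.4 kcal/mol and toluene lowers it by 0.2 kcal/mol: both count as about the same as in the gas phase.

In SMD acetonitrile lowers the barrier by 0.6 kcal/mol and toluene lowers it by 0.7 kcal/mol.

The conductor-like model and SMD lie within 0.5 kcal/mol of each other in the barrier, for each solvent.

By charge is meant the IAO charge.

The labelled atoms as drawn are C8, C9, S6, C5, C7 and C1: C8-C1 forms, S6-C5 breaks, C9-S6 rises to a double bond, C5-C7 rises to a double bond, C8-C9 drops to a single bond and C7-C1 drops to a single bond.

Signs aside, the labelled atoms bear 0.24 e less charge at the transition state than at the reactant end of the path.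

Of every 100 steps computed alike whose labelled atoms bear over 0.10 e less charge, signs aside, at the transition state, acetonitrile in the conductor-like model lowers the barrier in 31, leaves it about the same in 35 and raises it in 34: this step is one of the 35 with about the same barrier; in SMD acetonitrile lowers this step's barrier. This step's gas-phase barrier is better taken from ωB97M-V/def2-TZVP, which on the same geometries gives 29.2 kcal/mol.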